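A: Start with what is drawn, the reactant `CS[C:10](=[S:1])[O:8][C:3](C)(CC#N)[CH3:7]`. O8 links two carbons. On one side stands the thiocarbonyl carbon C10, which bears the double-bonded sulfur S1 and a second sulfur carrying a methyl group. On the other side stands C3, a tertiary carbon with two methyl groups and a cyanomethyl group.

B: Which hydrogens stand one carbon away from C3?

A: Two kinds: those of the methyl groups and those of the methylene group, which is joined to the cyano group. Labelled on the methyl side, the step is `CS[C:10](=[S:1])[O:8][C:3](C)(CC#N)[CH3:7]>>CS[C:10]([SH:1])=[O:8].C[C:3](CC#N)=[CH2:7]`. Here H7 moves from C7 to S1: H7-S1 forms, while H7-C7 and C3-O8 break. C7-C3 rises to a double bond, O8-C10 rises to a double bond, and C10-S1 drops to a single bond.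

B: And the methylene side?

A: That step is `CS[C:10](=[S:1])[O:8][C:3](C)(C)[CH2:4]C#N>>CS[C:10]([SH:1])=[O:8].C[C:3](C)=[CH:4]C#N`, with the atoms numbered afresh. H4 moves from C4 to S1: H4-S1 forms, while H4-C4 and C3-O8 break. C4-C3 rises to a double bond, and O8-C10 and C10-S1 change in the same way. Both steps give `CSC(=O)S`. The alkenes differ: `C=C(C)CC#N` has a methylene group between its double bond and its cyano group, and `CC(C)=CC#N` has the cyano group directly on the double bond.

B: Is the ring the same in both?

A: Yes, at each transition state the reacting atoms form a ring of six atoms. The paths part at the carbon that gives up its hydrogen.

B: What would one have expected from the structures alone?

A: The forecaster reasoned that a plain methyl carbon would give the departing hydrogen no help beyond the developing double bond. It reasoned that the cyano group on C4 would polarise that carbon-hydrogen bond and would stabilise negative character on C4. It expected that the forming double bond would begin to conjugate with the cyano group in the transition state. A cost was expected too, from tucking the cyano group alongside the ring. The forecaster judged that the electronic help would outweigh that cost. The forecaster expected that the methylene hydrogen path would have the lower barrier, and it guessed a size for the gap. The level is ωB97M-V/def2-TZVP//B3LYP-D3(BJ)/def2-SVP in the gas phase, the energies are given in electronic energy and a barrier is counted from the reactant at its lowest located minimum, unless something else is named. On the ranking of the two paths, the blind forecast that the methylene hydrogen path would have the lower barrier holds: the barrier in electronic energy above the reactant at its lowest located minimum at ωB97M-V/def2-TZVP//B3LYP-D3(BJ)/def2-SVP in the gas phase on the methylene hydrogen path, 35.7 kcal/mol, is lower than that on the methyl hydrogen path, 38.9 kcal/mol. The blind forecast of 3.0 kcal/mol for the gap by which the methylene hydrogen path would lie below the other, both barriers taken in electronic energy above the reactant at its lowest located minimum at ωB97M-V/def2-TZVP//B3LYP-D3(BJ)/def2-SVP in the gas phase, came out 0.2 kcal/mol too small, which counts as a hit.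

B: How far have the bonds come at the two saddle points?

A: By bond order is meant the Wiberg bond order in the IAO basis, by charge the IAO charge, at B3LYP-D3(BJ)/def2-SVP. For the bonds to the migrating hydrogen, H7-S1 has covered 32% of the way to its product bond order at the transition state of the methyl hydrogen path, and H7-C7 has covered 37% of the way to its product bond order. For the carbon-oxygen bond, C3-O8 has covered 75% of the way to its product bond order. C3-O8 is further along than H7-S1 at the transition state of the methyl hydrogen path, and C3-O8 is further along than H7-C7 at the transition state of the methyl hydrogen path.

B: And the methylene hydrogen path?

A: There, H4-S1 has covered 38% of the way to its product bond order at the transition state of the methylene hydrogen path, and H4-C4 has covered 42% of the way to its product bond order. The carbon-oxygen bond comes next: C3-O8 has covered 70% of the way to its product bond order. H4-C4 and H4-S1 are about equally far along at the transition state of the methylene hydrogen path. At the transition state of the methylene hydrogen path, C3-O8 is further along than H4-S1, and C3-O8 is further along than H4-C4 at the transition state of the methylene hydrogen path. The transition state is central in both paths.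

B: What do the charges in the ring add?

A: The two paths are about the same in the charge on C3 and the charge on S1, all at the transition state. At the carbon that gives up its hydrogen the calculation has -0.40 e on C7 at the transition state of the methyl hydrogen path, against -0.31 e on C4 at the transition state of the methylene hydrogen path. On the oxygen it has -0.46 e on O8 at the transition state of the methyl hydrogen path, against -0.44 e on O8 at the transition state of the methylene hydrogen path. The migrating hydrogen carries 0.17 e on H7 at the transition state of the methyl hydrogen path, against 0.18 e on H4 at the transition state of the methylene hydrogen path.

B: Where does that leave the two rivals?

A: The methylene hydrogen path is favoured over the methyl hydrogen path, of the paths computed, and the barrier in electronic energy above the reactant at its lowest located minimum at ωB97M-V/def2-TZVP//B3LYP-D3(BJ)/def2-SVP in the gas phase of the methylene hydrogen path lies 3.2 kcal/mol below that of the methyl hydrogen path.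

B: What about the two ends of each reaction?

A: The reaction energy in electronic energy between the separate, relaxed molecules of the two sides at ωB97M-V/def2-TZVP//B3LYP-D3(BJ)/def2-SVP in the gas phase on the methyl hydrogen path, 13.0 kcal/mol, is higher than that on the methylene hydrogen path, 8.1 kcal/mol.

B: And the barriers at the level of the geometries?

A: There, the barrier in electronic energy above the reactant at its lowest located minimum at B3LYP-D3(BJ)/def2-SVP in the gas phase on the methylene hydrogen path, 29.3 kcal/mol, is lower than that on the methyl hydrogen path, 32.7 kcal/mol.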